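I start from the drawing: `CC(C)(C)O[C:9](=[CH2:4])[CH2:8][S@:7](C)=[O:2]>>CC(C)(C)O[C:9]([CH2:4][O:2][S:7]C)=[CH2:8]`. C9 carries the tert-butoxy group and is double-bonded to the terminal methylene C4. Its other neighbour is the methylene C8, and C8 holds the sulfur S7. S7 bears a methyl group and the oxygen O2, drawn with a double bond. On the right, O2 is bonded to C4 and to S7, and S7 has lost C8. So C4-O2 forms and C8-S7 breaks. C9-C8 rises to a double bond. C4-C9 drops to a single bond, and S7-O2 drops to a single bond.

As drawn, from left to right, this step is a [2,3]-sigmatropic rearrangement of an allylic sulfoxide or selenoxide (the Mislow-Evans type).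

At the saddle point the reacting atoms C4, C9, C8, S7 and O2 form a ring of five atoms. The saddle point and the minima on both sides were optimised at B3LYP-D3(BJ)/def2-SVP, and every other level is a single point on those geometries.

How high is the barrier at each level? How far does the number differ from level to level? What is the reaction energy at each? I commit to no answer yet. The level is B3LYP-D3(BJ)/def2-SVP in the gas phase, the energies are given in electronic energy and a barrier is counted from the reactant at its lowest located minimum, unless something else is named.

I begin with the shifts and take the levels one name at a time. I keep the basis set and change the name. In the calculation, going from B3LYP-D3(BJ)/def2-SVP to B3LYP/def2-SVP//B3LYP-D3(BJ)/def2-SVP, in electronic energy in the gas phase, raises the barrier, counted from the reactant at its lowest located minimum, by 1.8 kcal/mol. Now I swap the basis set. Here, going from B3LYP-D3(BJ)/def2-SVP to B3LYP-D3(BJ)/6-31G(d)//B3LYP-D3(BJ)/def2-SVP, in electronic energy in the gas phase, raises the barrier, counted from the reactant at its lowest located minimum, by 1.7 kcal/mol. Next comes a new name on that same basis set. For this one, going from B3LYP-D3(BJ)/def2-SVP to M06-2X/6-31G(d)//B3LYP-D3(BJ)/def2-SVP, in electronic energy in the gas phase, raises the barrier, counted from the reactant at its lowest located minimum, by 7.9 kcal/mol. I keep that name and take another basis set. Then going from B3LYP-D3(BJ)/def2-SVP to M06-2X/def2-TZVP//B3LYP-D3(BJ)/def2-SVP, in electronic energy in the gas phase, raises the barrier, counted from the reactant at its lowest located minimum, by 13.6 kcal/mol. One more name remains, with its own basis set. There, going from B3LYP-D3(BJ)/def2-SVP to ωB97X-D/6-311+G(d,p)//B3LYP-D3(BJ)/def2-SVP, in electronic energy in the gas phase, raises the barrier, counted from the reactant at its lowest located minimum, by 9.5 kcal/mol.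

That settles the shifts. Now the barriers themselves, in the same order, with the geometry's own level at the head. As computed, on the geometries optimised at B3LYP-D3(BJ)/def2-SVP, the saddle point's and those of the minima on both sides, the barrier in electronic energy above the reactant at its lowest located minimum in the gas phase comes to 17.2 kcal/mol at B3LYP-D3(BJ)/def2-SVP, 19.0 kcal/mol at B3LYP/def2-SVP, 18.9 kcal/mol at B3LYP-D3(BJ)/6-31G(d), 25.1 kcal/mol at M06-2X/6-31G(d), 30.8 kcal/mol at M06-2X/def2-TZVP and 26.7 kcal/mol at ωB97X-D/6-311+G(d,p).

Now the reaction energies, in the same order of levels. I begin at the geometry's own level, where the calculation has a -8.2 kcal/mol reaction energy at B3LYP-D3(BJ)/def2-SVP in the gas phase, in electronic energy, between the reactant and the product, each at its lowest located minimum. Beside it stands a -9.7 kcal/mol reaction energy at B3LYP/def2-SVP//B3LYP-D3(BJ)/def2-SVP in the gas phase, in electronic energy, between the reactant and the product, each at its lowest located minimum. With the basis set swapped, the computed value is a -6.2 kcal/mol reaction energy at B3LYP-D3(BJ)/6-31G(d)//B3LYP-D3(BJ)/def2-SVP in the gas phase, in electronic energy, between the reactant and the product, each at its lowest located minimum. For the next name I have a -10.0 kcal/mol reaction energy at M06-2X/6-31G(d)//B3LYP-D3(BJ)/def2-SVP in the gas phase, in electronic energy, between the reactant and the product, each at its lowest located minimum. With its other basis set, that name gives a -0.2 kcal/mol reaction energy at M06-2X/def2-TZVP//B3LYP-D3(BJ)/def2-SVP in the gas phase, in electronic energy, between the reactant and the product, each at its lowest located minimum. The remaining level gives a -6.0 kcal/mol reaction energy at ωB97X-D/6-311+G(d,p)//B3LYP-D3(BJ)/def2-SVP in the gas phase, in electronic energy, between the reactant and the product, each at its lowest located minimum. In solution an allylic sulfoxide is as a rule more stable than its sulfenate, so that rearrangement usually runs slightly uphill.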